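Notes to self on a double hydrogen transfer. What the forecaster could see: the two drawn reactants, the two drawn products, the list of bonds that change, and the level and medium that were asked for. What it could not see: any number from the calculation, whether an energy, a length or a bond order.

The structures, read off as drawn. The reactants are `C[CH:7]=[CH2:4]` and `ON[CH2:2][CH3:3]`. The products are `C[CH2:7][CH3:4]` and `ON[CH:2]=[CH2:3]`. C2 carries the nitrogen, and that nitrogen carries the hydroxyl group. C3 is the methyl carbon next to C2. In the alkene partner, C7 carries a methyl group and C4 is the methylene end. Between the reactant picture and the product picture, H2-C2 breaks and H3-C3 breaks. C7-H2 forms and C4-H3 forms. C2-C3 rises to a double bond, and C7-C4 drops to a single bond. The reacting atoms C2, C3, H3, C4, C7 and H2 make a ring of six at the transition state.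

Now the forecast. The forecaster reasoned that the nitrogen on C2 weakens H2-C2, and it thought that the nitrogen lone pair would conjugate with the new double bond in the product. It reasoned that this would leave the two sides close in energy and would ease the barrier against an all-hydrocarbon version of the transfer. The forecaster argued that both partners would still have to distort a good deal, so it expected a costly climb. For the geometry, it expected both hydrogens to sit roughly in the middle between their donor and acceptor carbons, with the forming bonds still stretched beyond their final lengths. The forecaster thought that H2 would leave C2 more readily than H3 leaves the methyl carbon, so it guessed C7-H2 to be the shorter of the two forming bonds. Since it expected the two sides to be close in energy, the forecaster concluded that the transition state should be central.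

Next, the calculated geometry. The saddle point shows lengths of 1.34 Å for C7-H2 and 1.38 Å for C4-H3 and 1.40 Å for H2-C2 and 1.36 Å for H3-C3 at the transition state. For the two forming bonds, C7-H2 at the transition state, 1.34 Å, is shorter than C4-H3, 1.38 Å. For the two breaking bonds, H2-C2 at the transition state, 1.40 Å, is longer than H3-C3, 1.36 Å.

A word on definitions for what comes next: charges are IAO charges and bond orders are Wiberg bond orders in the IAO basis, at B3LYP-D3(BJ)/def2-SVP on the data set's geometries. On the forming pair, the bond order of C7-H2 at the transition state, 0.49, and that of C4-H3, 0.47, are about the same. On the breaking pair, the bond order of H2-C2 at the transition state, 0.44, and that of H3-C3, 0.48, are about the same. The two carbon-carbon bonds of the ring come out with a bond order of 1.32 for C2-C3 at the transition state and a bond order of 1.32 for C7-C4. As for how far things have come, the four forming and breaking bonds have made 51% of their change in bond order on average. For the forming bonds, C7-H2 and C4-H3 are about equally far along at the transition state.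

Then the energies, with the convention stated once: barriers are counted from the separate reactants, each as the data set optimised it on its own; unless something else is named they are given in electronic energy, in the gas phase, at B3LYP-D3/TZVP. The energies are the RGD1 data set's own, at B3LYP-D3/TZVP; the set assigned the saddle point to this reaction with a trained classifier and reports no path followed from it at a DFT level; bond orders and charges are ours, at B3LYP-D3(BJ)/def2-SVP on the data set's geometries. The calculation gives a 49.2 kcal/mol barrier in electronic energy at B3LYP-D3/TZVP in the gas phase (above the separate reactants, each as the data set optimised it on its own). For the balance between the two sides it gives a reaction energy of -2.2 kcal/mol in electronic energy at B3LYP-D3/TZVP in the gas phase (between the molecules of the two sides, each as the data set optimised it on its own). For the back reaction it gives a 51.4 kcal/mol reverse barrier in electronic energy at B3LYP-D3/TZVP in the gas phase (above the separate products, each as the data set optimised it on its own).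

Verdicts, item by item. On the barrier: the blind forecast of 46.0 kcal/mol for the barrier in electronic energy at B3LYP-D3/TZVP in the gas phase (above the separate reactants, each as the data set optimised it on its own) came out 3.2 kcal/mol too low. On where the saddle point lies: the blind forecast that the transition state would be central holds: the saddle point is central. On the bond to C7: the blind forecast of 1.40 Å for C7-H2 at the transition state came out 0.06 Å too long, which counts as a hit. On the bond to C4: the forecast of 1.45 Å for C4-H3 came out 0.07 Å too long, which counts as a hit.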